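`CC(C)O[C@@H:1]1[C:3](C)=[CH:8][S:7]1`

Both reactions start from a four-membered ring that holds one sulfur atom and a carbon-carbon double bond, with a methyl group on that double bond. Both open this ring in the same way: S7-C1 breaks, S7-C8 rises to a double bond, C3-C1 rises to a double bond and C8-C3 drops to a single bond. With labels, the two reactions are `CC(C)O[C@@H:1]1[C:3](C)=[CH:8][S:7]1>>CC(C)O/[CH:1]=[C:3](\C)[CH:8]=[S:7]` and `C[C:3]1=[CH:8][S:7][C@H:1]1C1OCCO1>>C/[C:3]([CH:8]=[S:7])=[CH:1]\C1OCCO1`. One group differs, the group on C1. In `C[C:3]1=[CH:8][S:7][C@@H:1]1OC(C)C` C1 carries an isopropoxy group, attached through oxygen; in `C[C:3]1=[CH:8][S:7][C@H:1]1C1OCCO1` it carries a ring group with two oxygen atoms, attached through the carbon between those oxygens. The change sits directly on a reacting atom: C1 is the carbon end of the bond that breaks.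

How high is the barrier with each group? How long is the breaking bond at each transition state, and what charge sits on its two atoms? Where does each step end?

For the energies, unless something else is named, an energy here is an electronic energy at ωB97M-V/def2-TZVP on geometries from B3LYP-D3(BJ)/def2-SVP in the gas phase, and a barrier is counted from the reactant at its lowest located minimum. In the calculation, from the isopropoxy member to the 1,3-dioxolan-2-yl member the barrier in electronic energy above the reactant at its lowest located minimum at ωB97M-V/def2-TZVP//B3LYP-D3(BJ)/def2-SVP in the gas phase goes up by 16.6 kcal/mol, from 14.4 kcal/mol to 31.0 kcal/mol. Beside these values stands a second comparison of the two members: the barrier in electronic energy above the reactant at its lowest located minimum at B3LYP-D3(BJ)/def2-SVP in the gas phase for the 1,3-dioxolan-2-yl member, 24.5 kcal/mol, is higher than that for the isopropoxy member, 8.8 kcal/mol.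

Now the transition states. For what comes here, by bond order is meant the Wiberg bond order in the IAO basis, by charge the IAO charge, at B3LYP-D3(BJ)/def2-SVP. On the position of the saddle point along the path, the transition state is central in both members. The bond to ask about is S7-C1, on the carbon that carries the group. In the optimised structures, S7-C1 at the transition state of the isopropoxy member, 2.47 Å, and that bond at the transition state of the 1,3-dioxolan-2-yl member, 2.48 Å, are about the same. The charge on C1, the atom that bears the group, comes next. On that carbon, the charge on C1 at the transition state of the 1,3-dioxolan-2-yl member, -0.07 e, is more negative than that at the transition state of the isopropoxy member, 0.16 e. S7 stands at the other end of the breaking bond. There, the charge on S7 at the transition state of the 1,3-dioxolan-2-yl member, -0.08 e, is more positive than that at the transition state of the isopropoxy member, -0.19 e.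

The steps end in the open chains `C/C(C=S)=C\OC(C)C` and `C/C(C=S)=C\C1OCCO1`. For these end points, the reaction energy in electronic energy between the separate, relaxed molecules of the two sides at ωB97M-V/def2-TZVP//B3LYP-D3(BJ)/def2-SVP in the gas phase for the isopropoxy member, -9.6 kcal/mol, is lower than that for the 1,3-dioxolan-2-yl member, 1.2 kcal/mol.

Does the charge on S7 at the transition state go along with the barrier in this pair?

In this pair the lower barrier in electronic energy above the reactant at its lowest located minimum at ωB97M-V/def2-TZVP//B3LYP-D3(BJ)/def2-SVP in the gas phase goes with the more negative charge on S7 at the transition state.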